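`COC[C:9]1=[CH:3][C:2](=O)[C@@H:5]1[Si](C)(C)C>>COC/[C:9]([CH:3]=[C:2]=O)=[CH:5]\[Si](C)(C)C`

`C[Si](C)(C)[C@H:5]1[C:2](=O)[CH:3]=[C:9]1c1ncco1>>C[Si](C)(C)/[CH:5]=[C:9](\c1ncco1)[CH:3]=[C:2]=O`

As drawn, from left to right, either reaction is an electrocyclic ring opening of a cyclobutenone to a vinylketene.

The single change between the two structures is the group on C9. The methoxymethyl member carries a methoxymethyl group there, a methylene bearing a methoxy oxygen; the oxazol-2-yl member carries an oxazol-2-yl group, a five-membered ring of three carbons, one nitrogen and one oxygen, joined through the carbon between its nitrogen and its oxygen. The rest of the two molecules is the same. Each reactant has a four-membered carbon ring holding a ketone and a ring double bond. In that ring C2 is the carbonyl carbon, C3 carries one hydrogen and is double-bonded to C9, and C5 carries one hydrogen and a trimethylsilyl group and links C9 to C2. In both reactions C2-C5 breaks and the ring opens. C2-C3 rises to a double bond, C9-C5 rises to a double bond, and C3-C9 drops to a single bond. The varied group therefore sits next to C5, an end of the breaking bond, on an atom whose own bonds to C3 and C5 change order. Each product is a vinylketene: C2 keeps its oxygen as the ketene carbon, C3 links it to C9, and C9 keeps its group and is double-bonded to C5, which keeps the trimethylsilyl group.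

Either member's barrier starts from the reactant at its lowest located minimum; two barriers that lie 1.0 kcal/mol or less apart count as too close to call; one set of geometries, from the gas phase, serves both media; the numbers compared are electronic energies at B3LYP-D3(BJ)/def2-SVP.

In the gas phase the calculation gives 26.0 kcal/mol for the methoxymethyl member and 24.9 kcal/mol for the oxazol-2-yl member, a gap of 1.1 kcal/mol with the oxazol-2-yl member as the lower.

For the methoxymethyl member the barrier in a conductor-like polarizable continuum model of acetonitrile is 27.6 kcal/mol, for the oxazol-2-yl member it is 26.3 kcal/mol, a gap of 1.3 kcal/mol with the oxazol-2-yl member as the lower.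

From the gas phase to the conductor-like model of acetonitrile the methoxymethyl member's barrier moves by +1.6 kcal/mol and the oxazol-2-yl member's by +1.4 kcal/mol; the gap, the oxazol-2-yl member's barrier less the methoxymethyl member's, goes from -1.1 kcal/mol to -1.3 kcal/mol: a move of 0.2 kcal/mol.

With 350 pairs of 307 reactions of this class counted, the sizes of the moves have these medians: 1.4 kcal/mol for a barrier, 0.4 kcal/mol for a gap; for eight of ten gaps the move is 0.7 kcal/mol or less; among the 237 pairs with a called gap in the gas phase the order is the same in the conductor-like model of acetonitrile for 213, the other way round for none and too close to call for 24; this pair is one of those counted.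

As for a further pair of this class, take the gap in the gas phase as the estimate of the gap in the conductor-like model of acetonitrile, usually to within 0.7 kcal/mol; against a gap's 0.4 kcal/mol, a barrier's own median move is 1.4 kcal/mol: twice as much or more; how true the continuum model is lies outside these numbers.

For this pair the gap's move is 0.2 kcal/mol: within the 0.7 kcal/mol that covers eight cases of ten; the order of the two holds, with the oxazol-2-yl member the lower in the gas phase as in the conductor-like model of acetonitrile.

How often such an estimate holds was counted on some computed cases of the class; for further cases it may hold less often.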